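`CC(C)C[C:8](C)(C)[C:1](=O)[N-:2][Cl:3]`

The carbonyl carbon C1 is bonded to C8 and to the anionic nitrogen N2, and N2 bears the chlorine atom Cl3. Besides C1, C8 carries two methyl groups and an isobutyl group, so it is a quaternary carbon. Drawn in full, the step runs `CC(C)C[C:8](C)(C)[C:1](=O)[N-:2][Cl:3]>>CC(C)C[C:8](C)(C)[N:2]=[C:1]=O.[Cl-:3]`. As drawn, from left to right, this step is a Hofmann rearrangement of an N-haloamide anion to an isocyanate and a halide ion. Three bonds have to change: C8-N2 forms, and C8-C1 and N2-Cl3 break. C1-N2 rises to a double bond, and Cl3 leaves as chloride. Does C8 arrive at N2 while Cl3 is still attached, or has Cl3 gone by then? Does the path pass through an intermediate? How far has each bond come at the transition state, and where does that point lie between reactant and product?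

The optimised end points of the path provide the scale: C8-C1 at 1.56 Å at the reactant end of the path and N2-Cl3 at 1.82 Å, with C8-N2 at 1.47 Å at the product end of the path. Between them, the saddle point shows C8-N2 at 2.23 Å and C8-C1 at 1.79 Å and N2-Cl3 at 2.39 Å at the transition state. To compare the three bonds on one scale, by bond order is meant the Wiberg bond order in the IAO basis, by charge the IAO charge, at B3LYP-D3(BJ)/ma-def2-SVP (with p functions on hydrogen). N2-Cl3 has covered 62% of the way to its product bond order at the transition state, while C8-C1 has covered 40% of the way to its product bond order and C8-N2 has covered 20% of the way to its product bond order. On average the three forming and breaking bonds stand at 41% of their change in bond order, and this is a central transition state. As for the sequence, along the path C8-N2 lags behind N2-Cl3, and along the path C8-C1 changes before C8-N2. The path runs in one stage. How much negative charge has reached the departing chlorine? The calculation places -0.16 e on Cl3 at the reactant end of the path and -0.69 e on Cl3 at the transition state.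

How high is the climb to this point, and where does the step end? Unless something else is named, barriers are counted from the minimum at the reactant end of the path and given in electronic energy, in a conductor-like polarizable continuum model of water, at ωB97M-V/def2-TZVP//B3LYP-D3(BJ)/ma-def2-SVP (with p functions on hydrogen); the geometries were optimised in that medium too. The calculation gives a 20.5 kcal/mol barrier in electronic energy above the minimum at the reactant end of the path at ωB97M-V/def2-TZVP//B3LYP-D3(BJ)/ma-def2-SVP (with p functions on hydrogen) in a conductor-like polarizable continuum model of water. The step ends with a -42.5 kcal/mol reaction energy in electronic energy between the minima at the two ends of the path at ωB97M-V/def2-TZVP//B3LYP-D3(BJ)/ma-def2-SVP (with p functions on hydrogen) in a conductor-like polarizable continuum model of water.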